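`N#C/[CH:8]=[CH:7]/[CH:4]=[CH2:9].C1CC1[CH:6]=[O:2]>>N#C[C@@H:8]1[CH:7]=[CH:4][CH2:9][O:2][C@H:6]1C1CC1`

`[CH2:8]=[CH:7][CH:4]=[CH2:9].C1CC1[CH:6]=[O:2]>>C1CC1[C@H:6]1[CH2:8][CH:7]=[CH:4][CH2:9][O:2]1`

One class holds both reactions shown: taken from left to right as drawn, either one is a hetero-Diels-Alder reaction of a diene with a heterodienophile.

One group separates the two reactions: the cyano member carries a cyano group on C8, and the hydrogen member carries a hydrogen atom on C8. On the left-hand side of the cyano member stand an open-chain diene, with double bonds between C8 and C7 and between C4 and C9, and cyclopropanecarbaldehyde, with its double bond between C6 and O2. On the left-hand side of the hydrogen member, the aldehyde stands beside butadiene, in which C8 is a methylene end. The right-hand side of each reaction is one molecule: a six-membered ring of C8, C7, C4, C9, O2 and C6, with the cyclopropyl group on C6. In both reactions, the bond C8-C6 forms and the bond C9-O2 forms. C8-C7 drops to a single bond, C4-C9 drops to a single bond, and C6-O2 drops to a single bond. C7-C4 rises to a double bond. The changed group stands directly on C8, an atom whose bonds change, on each side of the reaction: at the end of the diene chain on the left, and on the ring carbon bonded to C6 and C7 on the right.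

A difference of 1.0 kcal/mol or less is too close to call; above that, the lower reaction energy is the more negative or less positive one; only the medium changes; the reaction energies stay electronic and at B3LYP-D3(BJ)/def2-SVP; in the solvent model no structure is relaxed again: reactants and products stand as optimised in the gas phase; right-hand side less left-hand side, taken between the separate, relaxed molecules of the two sides: that is either member's reaction energy.

Taken in the gas phase, the reaction energy is -19.3 kcal/mol in the cyano member's case and -22.6 kcal/mol in the hydrogen member's; the difference comes to 3.3 kcal/mol, and the lower value belongs to the hydrogen member.

For the reaction energy in a conductor-like polarizable continuum model of toluene the calculation returns -17.4 kcal/mol for the cyano member and -21.5 kcal/mol for the hydrogen member; the hydrogen member's reaction energy is the lower of the two, by 4.1 kcal/mol.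

Subtracting the cyano member's reaction energy from the hydrogen member's gives the energy of a formal exchange: the hydrogen member's reaction forwards, the cyano member's backwards.

On going from the gas phase to the conductor-like model of toluene the reaction energy of the cyano member shifts by +1.9 kcal/mol, the one of the hydrogen member by +1.1 kcal/mol; the difference between the two changes by 0.8 kcal/mol, from -3.3 kcal/mol to -4.1 kcal/mol.

For this class the count runs over 479 pairs, which draw on 470 reactions: signs aside, the median is 1.1 kcal/mol for a reaction energy's shift and 0.3 kcal/mol for a difference's change, and 0.7 kcal/mol bounds the change in eight pairs out of ten; a lower member is named in the gas phase in 337 pairs; in the conductor-like model of toluene that member stays lower in 324, gives way in none, and the call is too close in 13; that count includes this pair.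

If the pair is a new one of this class, the difference in the conductor-like model of toluene can be put equal to the one in the gas phase, a rule that is off by 0.7 kcal/mol or less eight times out of ten; in 324 of the 337 ranked pairs the lower member stays the same; the 0.3 kcal/mol of a difference compares with 1.1 kcal/mol for a reaction energy on its own: at least double; what is measured is the change of medium, not the error of the continuum model.

This pair's own difference changes by 0.8 kcal/mol between the two settings, outside the rule's 0.7 kcal/mol; the hydrogen member stays the lower member, in the gas phase and in the conductor-like model of toluene.

How often such an estimate holds was counted on some computed cases of the class; for further cases it may hold less often.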